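What does the forecaster have in front of it? It has the structures, the list of bonds that change, the level, the medium and the question, and no number of the calculation. We put the same thing on our board, so that we stand where it stood: `CCC(=O)[C:3]1=[CH:2][CH2:6][C:4](=O)[O:5][C@@H:7]1C>>CCC(=O)/[C:3]([CH:2]=[CH2:6])=[CH:7]\C.O=[C:4]=[O:5]`. As drawn, from left to right, this step is a retro-hetero-Diels-Alder loss of carbon dioxide from a 3,6-dihydro-2-pyranone to a diene.

Let us read the drawing slowly. We start on the left with `CCC(=O)[C:3]1=[CH:2][CH2:6][C:4](=O)[O:5][C@@H:7]1C`. The pyranone ring as drawn has six atoms. C2 and C3 share the ring double bond, C3 carries the propanoyl group, and C7 carries a methyl group. O5 links C7 to the carbonyl carbon C4, and C6 is the methylene between C2 and C4. On the right we have `[CH2:6]=[CH:2]/[C:3](=[CH:7]/C)C(=O)CC` and `O=[C:4]=[O:5]`. C6-C4 and C7-O5 break, so C4 and O5 leave as carbon dioxide. C2-C3 drops to a single bond, while C6-C2 and C3-C7 each rise to a double bond. O5-C4 rises to a double bond in the departing molecule. In the diene, C6 is a terminal methylene on C2, and C7 is the methyl-bearing alkene carbon on C3.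

Now we take up the forecaster's reasoning, beginning with the height of the barrier. The forecaster reasoned that a stable ring must open and two bonds must loosen before any gain arrives. The forecaster expected that gain from a very stable carbon dioxide and from a diene conjugated further with the ketone carbonyl on C3. That conjugation and a push from the ring oxygen lone pair should lower the barrier somewhat against a plain hydrocarbon case. The forecaster concluded with a single figure for the barrier.

The two breaking bonds come next. The forecaster reasoned that C7-O5 should break a little ahead of C6-C4 because O5 would gain carbonyl character and C7 is allylic. The forecaster pictured the carbon-oxygen distance as the shorter of the two yet the more advanced against its normal length. The forecaster judged a distance for each of the two bonds. The forecaster concluded that a strongly exothermic process needing considerable bond loosening should have a central transition state.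

Now the calculation takes over. Barriers are counted from the reactant at its lowest located minimum; unless something else is named they are given in electronic energy, in the gas phase, at M06-2X/def2-TZVP//B3LYP-D3(BJ)/def2-SVP. We begin with the energy balance of the step, a reaction energy in electronic energy between the separate, relaxed molecules of the two sides at M06-2X/def2-TZVP//B3LYP-D3(BJ)/def2-SVP in the gas phase that comes to 8.8 kcal/mol. At this level, the forecaster's guess of a strongly exothermic process put the products too low in energy. Then comes the climb itself, and on the geometries optimised at B3LYP-D3(BJ)/def2-SVP, the saddle point's and those of the minima on both sides, the barrier in electronic energy above the reactant at its lowest located minimum in the gas phase comes to 38.5 kcal/mol at B3LYP-D3(BJ)/def2-SVP, 47.3 kcal/mol at M06-2X/6-31G(d), 41.2 kcal/mol at PBE0-D3(BJ)/def2-TZVP, 42.5 kcal/mol at ωB97X-D/6-311+G(d,p) and 45.1 kcal/mol at M06-2X/def2-TZVP. The blind forecast of 36.0 kcal/mol for the barrier in electronic energy above the reactant at its lowest located minimum at M06-2X/def2-TZVP//B3LYP-D3(BJ)/def2-SVP in the gas phase came out 9.1 kcal/mol too low.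

We turn to the geometry. The path runs in one stage, over a summit with a single imaginary frequency of 525i cm-1. We take up C6-C4 on that path. Its two marks on the board are a C6-C4 distance of 1.53 Å at the reactant end of the path and a C6-C4 distance of 1.83 Å at the transition state. The forecast of 2.25 Å for C6-C4 came out 0.42 Å too long. We do the same for C7-O5. Here the marks are a C7-O5 distance of 1.44 Å at the reactant end of the path and a C7-O5 distance of 2.18 Å at the transition state. The forecast of 2.05 Å for C7-O5 came out 0.13 Å too short, which counts as a hit. In the imaginary mode itself, C6-C4 makes up 76% of the stretching of the two breaking bonds in the imaginary mode, and C7-O5 makes up 24% of the stretching of the two breaking bonds in the imaginary mode.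

For the electrons we fix our terms: charges are IAO charges and bond orders are Wiberg bond orders in the IAO basis, at B3LYP-D3(BJ)/def2-SVP. The bond order of C6-C4 at the transition state, 0.54, is larger than that of C7-O5, 0.26. Around the carbon framework we write C6-C2 with a bond order of 1.36 at the transition state, C3-C7 with a bond order of 1.37 and C2-C3 with a bond order of 1.37. The departing pair of atoms has O5-C4 with a bond order of 1.54. For the ring oxygen we note a charge of -0.33 e on O5 at the reactant end of the path and then a charge of -0.44 e on O5 at the transition state. C6-C4 has made 43% of its change in bond order, and C7-O5 has made 71% of its change in bond order. We also note a synchronicity of 0.75 at the transition state. On average the two breaking bonds stand at 57% of their change in bond order at the transition state. As for the position along the path, the blind forecast that the transition state would be central holds: the transition state is central.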